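Reading the reactant `COCC[CH2:2][C:7](=[O:3])[N-:8][N+:9](C)(C)C` outward from its reacting atoms: C7 is a carbonyl carbon, double-bonded to O3, and its two other neighbours are the methylene carbon C2 and the nitrogen N8. C2 bears two hydrogens and is one end of a three-carbon chain, with a methoxy group on the other end. N8 carries the formal negative charge and has two neighbours, C7 and N9. N9 carries the formal positive charge and three methyl groups, so the two charges sit on adjacent nitrogens and the molecule as a whole is neutral. The step as drawn: `COCC[CH2:2][C:7](=[O:3])[N-:8][N+:9](C)(C)C>>COCC[CH2:2][N:8]=[C:7]=[O:3].C[N:9](C)C`. The step drawn here, read from left to right, is a Curtius-type rearrangement of an N-acyl aminimide, the carbon group passing from the acyl carbon to nitrogen as the tertiary amine leaves. Two bonds break and one forms: C2-C7 and N8-N9 break, and C2-N8 is the new bond. N9 ends up in `CN(C)C`, trimethylamine, with no charge on it. The other product, `COCC[CH2:2][N:8]=[C:7]=[O:3]`, is an isocyanate: N8 now bears C2 and no charge, C7-N8 rises to a double bond, and the neighbours of C7 are N8 and O3 alone. Measured from the reactant at its lowest located minimum, the two barriers share one level, B3LYP-D3(BJ)/def2-SVP, which also gave geometries and harmonic frequencies; the gas counts as ideal, 1 atm, 298.15 K; in this class one molecule passes through the saddle point. Zero-point energy, thermal enthalpy and entropy all change on the way up; the first two changes, and minus the temperature times the third, make the electronic barrier a free energy of activation. On this step a correction of -5.9 kcal/mol links the electronic barrier, 32.6 kcal/mol, to the barrier in free energy, 26.7 kcal/mol. A median correction of -5.8 kcal/mol comes from 33 counted steps of the class; the range -6.1 kcal/mol to -5.3 kcal/mol covers four of five; the step told here lies inside that range. With 5.8 kcal/mol taken off, the electronic barrier met the barrier in free energy within 0.5 kcal/mol in at least four of five counted steps; the same serves for a further step of the class. For this step the median correction gives 26.8 kcal/mol, the computed barrier 26.7 kcal/mol: a gap of 0.1 kcal/mol, inside the margin.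

How often such an estimate holds was counted on some computed cases of the class; for further cases it may hold less often.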